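`C[C:1]1=[C:6](c2ccccc2F)[CH2:4][C:9](=[O:8])[CH2:7]1`

C4-C9 and C7-C9 in `C[C:1]1=[C:6](c2ccccc2F)[CH2:4][C:9](=[O:8])[CH2:7]1>>C[C:1]([C:6](c1ccccc1F)=[CH2:4])=[CH2:7].[C-:9]#[O+:8]` are the two bonds to break. Nothing new joins atoms that were apart. The starting molecule is a five-membered cyclic ketone, with ring atoms C1, C6, C4, C9 and C7 in that order and C7 joined back to C1. C9 is the carbonyl carbon, double-bonded to O8, with the methylene carbons C4 and C7 on its two sides. The ring's carbon-carbon double bond lies between C1 and C6. C1 carries a methyl group and is bonded to C7; C6 carries an ortho-fluorophenyl group and is bonded to C4. C9 leaves with O8 as carbon monoxide, and C9-O8 rises to a triple bond. C4 and C7 each end up as a methylene end: C4-C6 rises to a double bond and C1-C7 rises to a double bond. C6-C1 drops to a single bond, and this bond links the two double bonds of the new open-chain diene.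

We have computed 32 reactions of this reaction's class ourselves and counted them into a card (a summary in numbers, counted over reactions of one class); as drawn, each of them is a cheletropic loss of carbon monoxide from a cyclic ketone to a diene; they all start from a 3-cyclopentenone with a chloro, methoxycarbonyl, methyl, phenyl or trifluoromethyl group on one double-bond carbon and an aryl or hetaryl group on the other. From member to member of the card the group on the other double-bond carbon changes. A barrier counts from the minimum at the reactant end of the path; all energies are electronic, at ωB97M-V/def2-TZVP//B3LYP-D3(BJ)/def2-SVP in the gas phase. From 55.0 kcal/mol to 58.1 kcal/mol run the middle eight tenths of the card's barriers; the median of all is 57.3 kcal/mol. How far the median of the others carries as an estimate, the members show: left out in turn and given it, they are missed by 0.9 kcal/mol on the mean; for 81% of them it lies within two kcal/mol. Without this reaction in the count the card's median, its estimate, is 57.3 kcal/mol. This reaction's calculated barrier is 57.7 kcal/mol. Held against the range that eight in ten of the card's barriers fill, this barrier lies inside it. At 0.4 kcal/mol too low, the estimate's miss is smaller than the card's mean error of 0.9 kcal/mol. For the two breaking bonds the card keeps two counts: one of the shorter and one of the longer in each reaction; at the saddle point, the shorter breaking bond (C4-C9 here) spans 2.07 Å to 2.12 Å over the card's middle eight tenths, is estimated at 2.09 Å and calculated at 2.07 Å; the longer breaking bond (C7-C9 here) spans 2.13 Å to 2.19 Å over the card's middle eight tenths, is estimated at 2.16 Å and calculated at 2.15 Å.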